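Student: When somebody quotes the barrier for this cycloaddition, which number do they mean?

Tutor: Start with what is drawn. The diene `C/[CH:8]=[CH:6]/[CH:1]=[CH:5]/Cl` carries a methyl group on C8 and a chlorine on C5, with C6 and C1 between them. The aldehyde `C[CH:4]=[O:3]` has a methyl group on C4, which is doubly bonded to O3. Two bonds form: C5-C4 forms and C8-O3 forms, so a six-membered ring containing one oxygen closes, giving `C[C@@H:8]1[CH:6]=[CH:1][C@H:5](Cl)[C@H:4](C)[O:3]1`. In the same step C1-C6 rises to a double bond, while C8-C6, C1-C5 and C4-O3 drop to single bonds. The reacting atoms make a ring of six at the transition state, and the arrangement is endo.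

A forecaster who saw only the structures reasoned that a carbonyl group should be a poor partner for an ordinary diene when nothing assists it. It thought that the pi bond of the aldehyde would be costly to give up, and that neither the methyl group nor the chlorine would help the diene along. The forecaster expected the ring product to lie below the starting molecules, but it reasoned that giving up the carbonyl pi bond should limit the energy released.

Now to the energies, and a convention comes with them: barriers are counted from the separated molecules; unless something else is named they are given in electronic energy, in the gas phase, at ωB97M-V/def2-TZVP//B3LYP-D3(BJ)/def2-SVP. For this saddle point the calculation finds a barrier in electronic energy above the separated molecules at ωB97M-V/def2-TZVP//B3LYP-D3(BJ)/def2-SVP in the gas phase that comes to 23.3 kcal/mol. On the height of the climb, the blind forecast of 30.0 kcal/mol for the barrier in electronic energy above the separated molecules at ωB97M-V/def2-TZVP//B3LYP-D3(BJ)/def2-SVP in the gas phase was 6.7 kcal/mol too high. The product side enters with a reaction energy in electronic energy between the separate, relaxed molecules of the two sides at ωB97M-V/def2-TZVP//B3LYP-D3(BJ)/def2-SVP in the gas phase that comes to -28.1 kcal/mol. The blind forecast of -15.0 kcal/mol for the reaction energy in electronic energy between the separate, relaxed molecules of the two sides at ωB97M-V/def2-TZVP//B3LYP-D3(BJ)/def2-SVP in the gas phase was 13.1 kcal/mol too high.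

Your question then turns on the level of theory applied to the same geometries: the barrier in electronic energy above the separated molecules in the gas phase, always with the saddle point and the minima on both sides as optimised at B3LYP-D3(BJ)/def2-SVP, comes to 18.0 kcal/mol at B3LYP-D3(BJ)/def2-SVP, 21.5 kcal/mol at M06-2X/6-311+G(d,p), 19.5 kcal/mol at PBE0-D3(BJ)/def2-TZVP and 23.3 kcal/mol at ωB97M-V/def2-TZVP. Each can be set against the geometry's own level. For one of them, in electronic energy in the gas phase, the change from B3LYP-D3(BJ)/def2-SVP to M06-2X/6-311+G(d,p)//B3LYP-D3(BJ)/def2-SVP raises the barrier, counted from the separated molecules, by 3.5 kcal/mol. For another, in electronic energy in the gas phase, the change from B3LYP-D3(BJ)/def2-SVP to PBE0-D3(BJ)/def2-TZVP//B3LYP-D3(BJ)/def2-SVP raises the barrier, counted from the separated molecules, by 1.5 kcal/mol.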